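I begin with the frontier orbitals of the two molecules in `C[C:6](C)=[N+:4]=[N-:3].C[N:5]=[CH2:8]>>C[C:6]1(C)[N:4]=[N:3][N:5](C)[CH2:8]1`. Partner A is `C[C:6](C)=[N+:4]=[N-:3]`, which bears N3, N4 and C6, and partner B is `[CH2:8]=[N:5]C`, which bears N5 and C8. Partner A has the HOMO of partner A at -5.4 eV at B3LYP-D3(BJ)/def2-SVP and the LUMO of partner A at -1.0 eV at B3LYP-D3(BJ)/def2-SVP. Partner B has the HOMO of partner B at -6.9 eV at B3LYP-D3(BJ)/def2-SVP and the LUMO of partner B at -0.3 eV at B3LYP-D3(BJ)/def2-SVP. Which pairing of a filled and an empty orbital has the narrower gap? The gap from the HOMO of partner B to the LUMO of partner A at B3LYP-D3(BJ)/def2-SVP, 5.8 eV, is larger than the gap from the HOMO of partner A to the LUMO of partner B at B3LYP-D3(BJ)/def2-SVP, 5.1 eV. I keep that in mind and carry one question forward: which partner gives electrons in the step itself?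

Now the drawing. As drawn, from left to right, this step is a 1,3-dipolar cycloaddition of a diazo compound to an imine. C6 carries two methyl groups and a double bond to N4. N4 bears the formal plus charge. N3 bears the formal minus charge and ends the chain. N5 carries a methyl group and a double bond to C8, and C8 is a methylene end. Two bonds form: C6-C8 and N3-N5. The product is `C[N:5]1[CH2:8][C:6](C)(C)[N:4]=[N:3]1`, and its ring holds five atoms: C6, N4, N3, N5 and C8. C6-N4 drops to a single bond. C8-N5 drops to a single bond. N4-N3 is drawn double on both sides.

How long are the new bonds at the saddle point? The optimised structure has 2.10 Å for C6-C8 and 2.22 Å for N3-N5 at the transition state. Next I set beside them a C6-C8 distance of 1.54 Å at the product end of the path and an N3-N5 distance of 1.36 Å. The saddle point carries a single imaginary frequency of 424i cm-1. Along the path the bonds change in one stage.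

I need a measure now. By bond order is meant the Wiberg bond order in the IAO basis, by charge the IAO charge, at B3LYP-D3(BJ)/def2-SVP. How far has each new bond come? I read a C6-C8 bond order of 0.42 at the transition state and an N3-N5 bond order of 0.29. C6-C8 has covered 44% of the way to its product bond order, and N3-N5 has covered 25% of the way to its product bond order. C6-C8 is further along than N3-N5 at the transition state. What about the three bonds drawn double in the reactants? They stand at a C6-N4 bond order of 1.17 at the transition state, a C8-N5 bond order of 1.56 and an N4-N3 bond order of 2.32. Where does the saddle point lie between the two ends? The two forming bonds have made 34% of their change in bond order on average, and the saddle point is early.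

Back to my open question: which partner gives electrons? Partner A has given up 0.17 e of charge at the transition state, and partner B has taken up 0.17 e of charge at the transition state. I check this atom by atom. N3 goes with -0.20 e on N3 at the reactant end of the path and -0.05 e on N3 at the transition state. N5 goes with -0.24 e on N5 at the reactant end of the path and -0.31 e on N5 at the transition state.

How high is the climb? Unless something else is named, an energy here is an enthalpy at ωB97M-V/def2-TZVP on geometries from B3LYP-D3(BJ)/def2-SVP in the gas phase, and a barrier is counted from the complex of the two partners. The calculation gives a barrier in enthalpy above the complex of the two partners at ωB97M-V/def2-TZVP//B3LYP-D3(BJ)/def2-SVP in the gas phase that comes to 16.6 kcal/mol. Where does the step end? It closes with a reaction energy in enthalpy between the minima at the two ends of the path at ωB97M-V/def2-TZVP//B3LYP-D3(BJ)/def2-SVP in the gas phase that comes to -30.4 kcal/mol.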